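The groups that sit on the reacting atoms can be read directly from the reaction as drawn: `FC(F)(F)c1ccc([N:1]=[N+:6]=[N-:4])cc1.C[Se][CH:7]=[CH2:8]>>C[Se][C@H:7]1[N:4]=[N:6][N:1](c2ccc(C(F)(F)F)cc2)[CH2:8]1`. In the azide `[N-:4]=[N+:6]=[N:1]c1ccc(C(F)(F)F)cc1`, the chain of three nitrogens runs N1, N6, N4. N1 carries the aryl ring, whose para position bears the trifluoromethyl group; N6 is the central atom, with the formal positive charge; N4 is the terminal atom, with the formal negative charge and no substituent. In the partner `[CH2:8]=[CH:7][Se]C`, the double bond runs between C7 and C8. C7 bears the methylseleno group and one hydrogen, so selenium stands directly on a reacting carbon, and the methyl group lies on selenium, one atom away from C7. C8 is a methylene end with two hydrogens and no other group.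

The product `C[Se][C@@H:7]1[CH2:8][N:1](c2ccc(C(F)(F)F)cc2)[N:6]=[N:4]1` shows how the ends pair up. N1, with its aryl ring, is bonded to C8, the methylene end, and N4 is bonded to C7, the carbon that keeps the methylseleno group. The ring as drawn runs C7, N4, N6, N1, C8 and back to C7, with N4 and N6 joined by a double bond. N6 carries no substituent in the product and stays bonded to N1 and N4 alone. No group is lost across the reaction: the product holds every atom of both reactants. At the saddle point the reacting atoms form a ring of five atoms, N1, N6, N4, C7 and C8.

No structure was relaxed in a solvent: each number there rests on single points at the gas-phase geometries and is set against the gas phase; energies are electronic, at B3LYP-D3(BJ)/def2-SVP, the barrier counted from the complex of the two partners; 0.5 kcal/mol or less counts as about the same. For the step that joins N1 to C8 and N4 to C7, the calculation gives a barrier of 21.0 kcal/mol in the gas phase. Acetonitrile lowers the barrier by 0.5 kcal/mol in the conductor-like model and lowers it by 1.8 kcal/mol in SMD: the first counts as about the same as in the gas phase. Toluene lowers the barrier by 0.2 kcal/mol in the conductor-like model and lowers it by 1.5 kcal/mol in SMD: the first counts as about the same as in the gas phase. In the conductor-like model the barrier comes out about the same in acetonitrile and in toluene: 0.3 kcal/mol apart. Charges are IAO charges. The labelled atoms are the azide nitrogens N1, N6 and N4 and the alkene carbons C7 and C8; at them N1-C8 forms, N4-C7 forms, N1-N6 drops to a single bond and C8-C7 drops to a single bond. Signs aside, the labelled atoms bear 0.31 e less charge at the transition state than at the reactant end of the path. In every 100 steps computed alike whose labelled atoms bear over 0.10 e less charge, signs aside, at the transition state, acetonitrile in the conductor-like model lowers the barrier in 31, raises it in 33 and leaves it about the same in 36: this step belongs to the 36 with about the same barrier; in SMD acetonitrile lowers this step's barrier.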